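Start with the step as drawn, `CN(C)C(=O)[C@@]1(C)C[C@H:3]2[N:7]=[N:8][C@@H:1]1[CH:4]=[N:2]2>>CN(C)C(=O)[C@@]1(C)C[CH:3]=[N:2][CH:4]=[CH:1]1.[N:8]#[N:7]`, and read off what sits on or next to the reacting atoms. C1 carries N8, the imine carbon C4 and a quaternary carbon, and that quaternary carbon bears a methyl group and the dimethylamide group. C3 carries N7, the imine nitrogen N2 and a methylene, and that methylene links C3 back to the quaternary carbon. N7 and N8 are joined by a double bond, so you are looking at an azo bridge between C1 and C3. C4 and N2 form the second bridge, also joined by a double bond. Which bonds must go? Two break, C1-N8 and N7-C3, so N7 and N8 leave as dinitrogen. The ring left behind in `CN(C)C(=O)[C@]1(C)[CH:1]=[CH:4][N:2]=[CH:3]C1` has six members. C3-N2 rises to a double bond, C1-C4 rises to a double bond, N7-N8 rises to a triple bond, and N2-C4 drops to a single bond.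

As drawn, from left to right, this step is a retro-Diels-Alder loss of dinitrogen from the bicyclic adduct of an azine and an alkene.

What might you expect from these structures alone? The forecaster reasoned that the pi system of the C4-N2 bridge should let both bonds loosen in a single motion. The path should then run through one transition state, with no intermediate. The forecaster judged that the loss of dinitrogen should be easier here than from a saturated cage, and it guessed a definite figure for the barrier. The forecaster reasoned that conjugation with C4 and N2 should stabilise radical or partial charge at C1, so C1-N8 should lengthen ahead of N7-C3. The forecaster thought the release of dinitrogen should make the step strongly exothermic, so the transition state should resemble the reactant and lie early.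

For the walk along the path, the level is B3LYP-D3(BJ)/def2-SVP in the gas phase and the energies are given in electronic energy, unless something else is named; a barrier is counted from the minimum at the reactant end of the path. Throughout, by bond order is meant the Wiberg bond order in the IAO basis, by charge the IAO charge.

Where does the transition state lie? The transition state comes at 27% of the stretch of the path in which the bonds change.

How high is the saddle point? The calculation arrives at a barrier in electronic energy above the minimum at the reactant end of the path at ωB97M-V/def2-TZVP//B3LYP-D3(BJ)/def2-SVP in the gas phase that comes to 10.6 kcal/mol. Beside it stands a barrier in electronic energy above the minimum at the reactant end of the path at B3LYP-D3(BJ)/def2-SVP in the gas phase that comes to 7.4 kcal/mol. The blind forecast of 20.0 kcal/mol for the barrier in electronic energy above the minimum at the reactant end of the path at B3LYP-D3(BJ)/def2-SVP in the gas phase came out 12.6 kcal/mol too high. The blind forecast that the transition state would be early holds: judged by how far the bond changes have come at the transition state, 38% on average (under 40% early, over 60% late), the transition state is early; the per cent of the stretch says where it lies on the way, which is another measure.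

Do C1-N8 and N7-C3 change together or one after the other? C1-N8 and N7-C3 are about equally far along at the transition state. C1-N8 is half changed at 33% of the stretch of the path in which the bonds change, and N7-C3 is half changed at 36% of that stretch. The blind forecast that C1-N8 would change before N7-C3 along the path stays open: the calculation does not settle it.

How many stages does the path have? The forecast that the path would run in one stage holds: the path has a single stage.

Now look again at C1-N8 and N7-C3. At 49% of the stretch of the path in which the bonds change the electronic energy at B3LYP-D3(BJ)/def2-SVP in the gas phase is 0.4 kcal/mol above the minimum at the reactant end of the path, with C1-N8 at 2.09 Å (bond order 0.27), N7-C3 at 2.01 Å (0.29).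

Stay with the atoms C1 and C3. At 97% of that stretch the energy is -21.4 kcal/mol, with C1-N8 at 2.51 Å (bond order 0.05), N7-C3 at 2.50 Å (0.05).

At 97% of that stretch the path is not yet at its end: the energy there lies 14.1 kcal/mol above the minimum at the product end of the path. The step shows a -35.5 kcal/mol reaction energy in electronic energy between the minima at the two ends of the path at B3LYP-D3(BJ)/def2-SVP in the gas phase.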